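Begin with the rings of `[F:2][c:3]1cc2c(CC[C@H]2Oc2cccc(c2)[C@@H]([C@H](C)C(O)=O)C2CC2)[cH:9][c:6]1-[c:4]1[c:5]([F:7])ccc([cH:1]1)OC`. You count three benzene rings, a five-membered ring fused to the middle benzene ring, and a cyclopropane ring at the end of a side chain. The first benzene ring carries a methoxy group and joins the middle ring through the single bond C4-C6. The five-membered ring holds two methylene groups and one saturated carbon bearing an oxygen. That oxygen leads to the third benzene ring, which carries a chain with the cyclopropane ring, a methyl group and a carboxylic acid. Energies and coordinates come from OrbMol v2 (a neural network potential).

Which part moves here? The bond C4-C6 is the axis, and the first and middle rings turn about it. The motion is a biaryl-type turn through the plane. The oxygen link and the chain lie away from the axis, and you can leave them aside for this walk. What sits beside the axis? Next to the axis, C5 bears a fluorine, C1 bears a hydrogen, C3 bears a fluorine and C9 bears a hydrogen. Going through the plane brings C5 past C9 and C1 past C3.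

The drawing leaves questions open. How far do the two rings stand from one plane at each point? What happens to the axis? How tight do the passing edges get? And what does the turn cost you?

Take the angle first. The twist about C4-C6 passes from about 50° through 1° in the transition state to about 45°. The torsion angle C5-C4-C6-C3 measures 178° in the transition structure. And the axis? C4-C6 is 1.48 Å in the first minimum, 1.50 Å at the transition state and 1.48 Å in the second minimum. The angle C4-C6-C9 moves from 121° through 122° at the saddle to 121°. Now the edges. At the transition state, where C5 meets C9, F7···H9 is down to 1.97 Å. On the edge where C1 faces C3, the closest contact at the transition state is H1···F2 at 1.95 Å.

Now the cost. The scale is gas-phase electronic energy, from the starting form, where nothing else is named. You face a climb of 6.3 kcal/mol in electronic energy to the saddle point, and the thermal count gives a barrier of 6.9 kcal/mol in free energy at 298 K, low modes treated after Grimme. One initial conformer lies behind the barrier. And where does the turn end? The end lies at 0.2 kcal/mol in electronic energy against the start, which counts as level. In free energy at 298 K, end minus start is 0.3 kcal/mol. The potential approximates ωB97M-V in def2-TZVPD. Mark the boundary of this walk. Only this passage was computed, not the one that brings C5 past C3.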